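The bonds to be made and broken can be read from the labelled reaction, `C[C:9](C)=[C:6]=O.O=[C:8]=[CH:1]C(F)(F)F>>C[C:9]1(C)[C:6](=O)[C@@H:1](C(F)(F)F)[C:8]1=O`. As drawn, from left to right, this step is a [2+2] cycloaddition of two ketenes to a cyclobutane-1,3-dione. Two bonds form, C9-C8 and C6-C1, and each of them runs from one ketene to the other. C9-C6 drops to a single bond, and C1-C8 drops to a single bond; each of these is the carbon-carbon double bond of a ketene, and each remains as a link between the same two atoms. No atom leaves either molecule, and no drawn structure carries a formal charge. The partner `C[C:9](C)=[C:6]=O` carries two methyl groups on C9, which has no hydrogen. Its C6 bears the oxygen through one double bond and is joined to C9 through the other, so C6 has no further substituent. The partner `O=[C:8]=[CH:1]C(F)(F)F` has the same cumulated arrangement of atoms: C8 bears the oxygen, while C1 bears a hydrogen and a trifluoromethyl group. Each new bond joins the oxygen-bearing carbon of one ketene to the substituted carbon of the other: C8 to C9, and C6 to C1. The product `C[C:9]1(C)[C:6](=O)[CH:1](C(F)(F)F)[C:8]1=O` has a new four-membered ring of carbon atoms. In it, C6 and C8 each keep their oxygen as a ketone group, and they are linked through C9, now a carbon with four single bonds that holds both methyl groups, and through C1, now a carbon with four single bonds that holds the hydrogen and the trifluoromethyl group. The geometries come from B3LYP-D3(BJ)/def2-SVP; the barriers, electronic energies in the gas phase, count from the separated molecules. +2.8 kcal/mol: by so much this step's barrier moves from B3LYP-D3(BJ)/def2-SVP, 9.1 kcal/mol, to ωB97M-V/def2-TZVP, 11.9 kcal/mol. Among the 99 steps of its class computed alike the median move is +4.6 kcal/mol; between +3.6 kcal/mol and +5.9 kcal/mol lie eight of ten: this step lies under the lower end of that span. For a next step of this class computed alike: add the class's median to the barrier at B3LYP-D3(BJ)/def2-SVP and allow for 1.3 kcal/mol: in eight of ten or more of these steps the sum lay that near the barrier at ωB97M-V/def2-TZVP. For this step the sum is 13.7 kcal/mol and the barrier at ωB97M-V/def2-TZVP 11.9 kcal/mol: 1.8 kcal/mol apart, outside the allowance; without the median added the miss is 2.8 kcal/mol; this step is itself among the 99 steps counted.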